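In `C/[CH:7]=[CH:1]/[CH:6]=[CH2:8]` the end carbon C7 carries a methyl group, while the other end, C8, is a plain methylene end; C1 and C6 between them carry hydrogen alone. In `C1COC([CH:3]=[O:5])O1` the aldehyde carbon C3 carries a dioxolane ring, and O5 is bound to C3 and to nothing else. The step as drawn reads `C/[CH:7]=[CH:1]/[CH:6]=[CH2:8].C1COC([CH:3]=[O:5])O1>>C[C@@H:7]1[CH:1]=[CH:6][CH2:8][O:5][C@H:3]1C1OCCO1`. As drawn, from left to right, this step is a hetero-Diels-Alder reaction of a diene with a heterodienophile. C7-C3 and C8-O5 are the new bonds. C3-O5 drops to a single bond, C7-C1 drops to a single bond, C6-C8 drops to a single bond, and C1-C6 rises to a double bond. The atoms C7, C1, C6, C8, O5 and C3 make up a six-membered ring in the product, where the methyl group and the dioxolane ring stand on neighbouring ring atoms.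

How high is the saddle point on the way to that ring? And what does "the barrier" mean, when one saddle point can be counted in several kinds of energy and from more than one zero?

The setting, unless another is named: electronic energy, ωB97M-V/def2-TZVP//B3LYP-D3(BJ)/def2-SVP, the gas phase, with a barrier measured from the separated molecules. In that setting the calculation gives a barrier of 21.5 kcal/mol at ωB97M-V/def2-TZVP//B3LYP-D3(BJ)/def2-SVP in the gas phase, in electronic energy, above the separated molecules.

Zero-point energy is the vibrational energy that a molecule retains in its lowest vibrational state. Once that term enters, the step shows a barrier of 24.0 kcal/mol at ωB97M-V/def2-TZVP//B3LYP-D3(BJ)/def2-SVP in the gas phase, in electronic energy with zero-point energy, above the separated molecules. The next kind of energy brings a barrier of 22.9 kcal/mol at ωB97M-V/def2-TZVP//B3LYP-D3(BJ)/def2-SVP in the gas phase, in enthalpy, above the separated molecules. The saddle point then stands at a barrier of 37.9 kcal/mol at ωB97M-V/def2-TZVP//B3LYP-D3(BJ)/def2-SVP in the gas phase, in free energy (harmonic, 1 atm), above the separated molecules. With the low modes treated after Grimme, the figure is a barrier of 38.2 kcal/mol at ωB97M-V/def2-TZVP//B3LYP-D3(BJ)/def2-SVP in the gas phase, in free energy (low modes after Grimme, 1 atm), above the separated molecules. The standard state is the remaining choice. Under the harmonic treatment it leads to a barrier of 36.0 kcal/mol at ωB97M-V/def2-TZVP//B3LYP-D3(BJ)/def2-SVP in the gas phase, in free energy (harmonic, 1 M), above the separated molecules. Under the treatment after Grimme it leads to a barrier of 36.3 kcal/mol at ωB97M-V/def2-TZVP//B3LYP-D3(BJ)/def2-SVP in the gas phase, in free energy (low modes after Grimme, 1 M), above the separated molecules.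

Each of these figures starts from the separated molecules. From where else can the count begin? The two partners also form a complex, and that minimum at the reactant end of the path is a starting point of its own. Counted from there, the step has a barrier of 22.9 kcal/mol at ωB97M-V/def2-TZVP//B3LYP-D3(BJ)/def2-SVP in the gas phase, in electronic energy, above the complex of the two partners. The same zero yields a barrier of 27.8 kcal/mol at ωB97M-V/def2-TZVP//B3LYP-D3(BJ)/def2-SVP in the gas phase, in free energy (harmonic, 1 atm), above the complex of the two partners. Counted from the complex of the two partners the barrier in electronic energy at B3LYP-D3(BJ)/def2-SVP in the gas phase is 3.6 kcal/mol higher than counted from the separated molecules. The depth of the complex is no sharp number here: in a double-zeta basis close partners borrow each other's basis functions, and that lowers both the complex and the transition state by a few kcal/mol against the separated molecules.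

Where does the step lead, once the ring of `C[C@@H]1C=CCO[C@H]1C1OCCO1` has closed? The calculation gives a -24.6 kcal/mol reaction energy at ωB97M-V/def2-TZVP//B3LYP-D3(BJ)/def2-SVP in the gas phase, in electronic energy, between the minima at the two ends of the path. The geometry level shows a -22.1 kcal/mol reaction energy at B3LYP-D3(BJ)/def2-SVP in the gas phase, in electronic energy, between the minima at the two ends of the path. The path computed for this step runs through the exo saddle point, though the endo one is lower in energy.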